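`C[Si:6](C)(C)[N:2](c1cccc(F)c1)[CH:7]=[O:3]`

Look at N2 in the reactant. It carries three groups: a trimethylsilyl group through Si6, an aromatic ring with a fluorine meta to the nitrogen, and the formyl carbon C7. C7 holds one hydrogen and the carbonyl oxygen O3. So the silicon sits on the nitrogen, and O3 stands two bonds away from N2, with C7 between them.

The reaction as drawn is `C[Si:6](C)(C)[N:2](c1cccc(F)c1)[CH:7]=[O:3]>>C[Si:6](C)(C)[O:3]/[CH:7]=[N:2]/c1cccc(F)c1`. As drawn, from left to right, this step is a 1,3-shift of a silyl group from nitrogen to oxygen.

Reading the two sides against each other, the three methyl groups stay on Si6, the ring stays on N2, and the hydrogen stays on C7. The fluorine on the ring takes part in none of the bond changes as drawn. On the product side, O3 carries Si6, and C7 stands between O3 and N2, with N2 still holding the ring. Si6-O3 is the new bond, and Si6-N2 breaks. In the drawing, N2-C7 rises to a double bond and C7-O3 drops to a single bond. C7 stays bonded to both N2 and O3 on both sides, so the chain of N2, C7 and O3 is kept whole and the silicon changes its place along it.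

What I want from the calculation is a view of Si6 between its two neighbours and a height for the step. Throughout, energies are given in electronic energy at B3LYP-D3(BJ)/def2-SVP in the gas phase, unless something else is named, and a barrier is counted from the minimum at the reactant end of the path. Likewise, the bond orders are of Wiberg's kind, in the IAO basis and the charges are IAO charges.

With Si6 between N2 and O3, what do the two silicon bonds look like on the way up? At 25% of the stretch of the path in which the bonds change the electronic energy at B3LYP-D3(BJ)/def2-SVP in the gas phase is 17.7 kcal/mol above the minimum at the reactant end of the path, with Si6-O3 at 2.27 Å (bond order 0.21), Si6-N2 at 1.98 Å (0.57).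

Next comes the top of the path. Where does the transition state lie? The transition state lies at 39% of the stretch of the path in which the bonds change. Judged by how far the bond changes have come, the transition state is central.

How high is that transition state above the reactant? The calculation gives a barrier of 19.9 kcal/mol in electronic energy above the minimum at the reactant end of the path at B3LYP-D3(BJ)/def2-SVP in the gas phase. Beside that stands a barrier of 18.5 kcal/mol in electronic energy above the minimum at the reactant end of the path at ωB97M-V/def2-TZVP//B3LYP-D3(BJ)/def2-SVP in the gas phase. The path runs in one stage.

What do Si6-O3 and Si6-N2 look like on the far side of the transition state? At 98% of the stretch of the path in which the bonds change the electronic energy at B3LYP-D3(BJ)/def2-SVP in the gas phase is 7.9 kcal/mol above the minimum at the reactant end of the path, with Si6-O3 at 1.77 Å (bond order 0.65), Si6-N2 at 2.67 Å (0.07).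

At 98% of that stretch the path is not yet at its end: the energy there lies 5.9 kcal/mol above the minimum at the product end of the path. This step has a reaction energy of 2.0 kcal/mol in electronic energy between the minima at the two ends of the path at B3LYP-D3(BJ)/def2-SVP in the gas phase.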